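`C[NH:3][C@@H:4](O)[C@@H:5](N)[CH3:2]`

Take the bonds you have to make and break between the labelled atoms C2, N3, C4 and C5 of this reaction: `C[NH:3][C@@H:4](O)[C@@H:5](N)[CH3:2]>>N/[CH:5]=[CH:4]\O.C[NH:3][CH3:2]`. This step is classed by the bonds that change in it: a carbon-nitrogen bond forms, a carbon-carbon bond breaks, a carbon-nitrogen bond breaks and a carbon-carbon single bond becomes a double bond; the other members are steps that start from one molecule, taken from two public data sets and computed anew, that share this pattern. In the steps of one class the same bonds change and the same ones share an atom; the members have at most 10 non-hydrogen atoms.

Now put labels on those changes. Which carbon-nitrogen bond forms? C2-N3 forms, and C2 is the methyl carbon bonded to C5 in the reactant, `C[NH:3][C@@H:4](O)[C@H:5]([CH3:2])N`. Which carbon-carbon bond breaks? C5-C2 breaks. The carbon-nitrogen bond that breaks is C4-N3, and C4-C5 rises to a double bond. What sits at these atoms in the reactant? N3 carries a hydrogen and a methyl group of its own, besides its bond to C4. C4 carries a hydroxyl group and a hydrogen. C5 carries an amino group and a hydrogen, besides the methyl carbon C2. At the saddle point, C2, N3, C4 and C5 form a ring of four atoms. What do you have on the right? Two molecules. One is dimethylamine, `C[NH:3][CH3:2]`, whose N3 now bears both methyl groups and a hydrogen. The other is the enol `N/[CH:5]=[CH:4]\O`, where the new double bond joins C4, with its hydroxyl group, to C5, with its amino group.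

In this class one molecule passes through the saddle point; its barriers here are measured from the minimum at the reactant end of the path, at B3LYP-D3(BJ)/def2-SVP, gas phase, on that level's own geometries and harmonic frequencies. The zero-point energy is the vibrational energy left at absolute zero; the saddle point's share less the starting point's is added to the electronic barrier. -3.3 kcal/mol: that is the correction of this step, whose barrier is 98.1 kcal/mol in electronic energy and 94.8 kcal/mol with zero-point energy. The class is counted over 387 steps: their median correction is -2.6 kcal/mol, and four in five of them fall between -3.4 kcal/mol and -1.6 kcal/mol; the step told here lies inside that range. For a further step of the class: its electronic barrier less 2.6 kcal/mol, margin 1.0 kcal/mol: enough in at least four of five counted steps. 98.1 kcal/mol less 2.6 kcal/mol leaves 95.5 kcal/mol; computed: 94.8 kcal/mol; the gap, 0.7 kcal/mol, lies inside the margin.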